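The bonds that change can be read directly from the labelled reaction `C[Se@@:4]([CH2:8][CH:7]=[CH2:9])=[O:6]>>C[Se:4][O:6][CH2:9][CH:7]=[CH2:8]`. As drawn, the reactant is a selenoxide whose selenium carries a methyl group, an allyl group and a doubly bonded oxygen; the product is an allyl selenenate ester. One bond forms, C9-O6, and one bond breaks, C8-Se4, while the double bond of the allyl group changes its place. At the transition state the reacting atoms form a ring of five atoms.

In e, and in the order reactant end of the path, transition state, product end, the labelled atoms bear these IAO charges, at B3LYP-D3(BJ)/def2-SVP: C9 -0.27, -0.17, -0.04; C7 -0.15, -0.19, -0.14; C8 -0.40, -0.30, -0.28; Se4 1.08, 0.76, 0.38; O6 -0.86, -0.72, -0.53. Se4 is the selenium centre, joined in the reactant to the methyl carbon, to the allylic methylene carbon and to oxygen, and among the labelled atoms Se4 has become more negative by 0.32 e on the way to the transition state, more than any other. O6 is the oxygen drawn with a double bond to selenium in the reactant and as the bridge between selenium and the allyl carbon in the product; the largest shift toward positive charge among the labelled atoms on the way to the transition state is O6's: 0.14 e. About half of the shift in charge on the labelled atoms is done by the transition state.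

Again reactant end, transition state, product end of the path: the Wiberg orders (IAO basis, at B3LYP-D3(BJ)/def2-SVP) of the bonds that change: C9-O6 0.04, 0.34, 0.96; C8-Se4 0.78, 0.43, 0.00; C7-C8 1.08, 1.41, 1.97; C9-C7 1.91, 1.52, 1.02; Se4-O6 1.23, 1.17, 0.87. C9 is the terminal vinyl carbon of the allyl group in the reactant, and in the computed saddle point C9-O6 makes up 75% of the stretching of the two forming and breaking bonds in the transition state's imaginary mode (280i cm-1): the largest share. Reactant end of the path, transition state, product end: in that order, the sum of the Wiberg orders of the changing bonds that end at one atom: Se4 (C8-Se4 and Se4-O6): 2.01, 1.60, 0.87, the transition state's neither the lowest nor the highest of the three by as much as 0.10; O6 (C9-O6 and Se4-O6): 1.27, 1.51, 1.83, the transition state's neither the lowest nor the highest of the three by as much as 0.10. For this shift of the allyl group from selenium to oxygen the calculation gives a barrier of 17.5 kcal/mol in electronic energy above the reactant at its lowest located minimum at ωB97M-V/def2-TZVP//B3LYP-D3(BJ)/def2-SVP in the gas phase.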